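I need two new bonds in `CC[C:3]#[N+:4][O-:1].COC(=O)[C:5](Cl)=[CH2:2]>>CC[C:3]1=[N:4][O:1][C@:5](Cl)(C(=O)OC)[CH2:2]1`: C3-C2 and O1-C5. Nothing breaks outright. C3-N4 drops to a double bond. C2-C5 drops to a single bond. That settles the bookkeeping. On the left side C3 carries the ethyl group, and C5 carries the chlorine and the ester group.

The step drawn here, read from left to right, is a 1,3-dipolar cycloaddition of a nitrile oxide to an alkene.

I read the product now. Its new ring holds five atoms: C3, N4, O1, C5 and C2. I check this against the drawing. O1 is bonded to C5, C2 is bonded to C3, and C2 is bonded to C5. Good. At the saddle point the reacting atoms form a ring of five atoms as well.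

Now I settle the geometry. The saddle point and the minima on both sides were optimised at B3LYP-D3(BJ)/def2-SVP, in gas phase. Every other level is a single point on those geometries. So two questions stay open. How far does the barrier differ from level to level? How far does the reaction energy differ?

I fix the convention before I touch an energy. Barriers are counted from the separated molecules; unless something else is named they are given in electronic energy, in the gas phase, at B3LYP-D3(BJ)/def2-SVP.

I start with the shifts, one level at a time. Set against B3LYP-D3(BJ)/def2-SVP, M06-2X/6-31G(d)//B3LYP-D3(BJ)/def2-SVP raises the barrier, counted from the separated molecules, by 4.5 kcal/mol, both in electronic energy in the gas phase. I keep the same geometries and change the basis set. Set against B3LYP-D3(BJ)/def2-SVP, M06-2X/def2-TZVP//B3LYP-D3(BJ)/def2-SVP raises the barrier, counted from the separated molecules, by 8.1 kcal/mol, both in electronic energy in the gas phase. I go on to the next single point. Set against B3LYP-D3(BJ)/def2-SVP, PBE0-D3(BJ)/def2-SVP//B3LYP-D3(BJ)/def2-SVP moves the barrier, counted from the separated molecules, by 0.0 kcal/mol, which counts as about the same, both in electronic energy in the gas phase. I take the last one. Set against B3LYP-D3(BJ)/def2-SVP, ωB97M-V/def2-TZVP//B3LYP-D3(BJ)/def2-SVP raises the barrier, counted from the separated molecules, by 5.3 kcal/mol, both in electronic energy in the gas phase.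

Each shift is on my page now. The heights themselves come next, in the same order, with the geometry's own level at the head. Keeping the structures of the saddle point and of the minima on both sides as B3LYP-D3(BJ)/def2-SVP gave them, the barrier in electronic energy above the separated molecules in the gas phase is 5.6 kcal/mol at B3LYP-D3(BJ)/def2-SVP, 10.1 kcal/mol at M06-2X/6-31G(d), 13.7 kcal/mol at M06-2X/def2-TZVP, 5.6 kcal/mol at PBE0-D3(BJ)/def2-SVP and 10.9 kcal/mol at ωB97M-V/def2-TZVP.

One question remains. Where does the ring stand against the two separated molecules?

I begin with a reaction energy in electronic energy between the separate, relaxed molecules of the two sides at B3LYP-D3(BJ)/def2-SVP in the gas phase that comes to -43.4 kcal/mol. Then I have a reaction energy in electronic energy between the separate, relaxed molecules of the two sides at M06-2X/6-31G(d)//B3LYP-D3(BJ)/def2-SVP in the gas phase that comes to -52.3 kcal/mol. Beside it I write a reaction energy in electronic energy between the separate, relaxed molecules of the two sides at M06-2X/def2-TZVP//B3LYP-D3(BJ)/def2-SVP in the gas phase that comes to -45.3 kcal/mol. Next comes a reaction energy in electronic energy between the separate, relaxed molecules of the two sides at PBE0-D3(BJ)/def2-SVP//B3LYP-D3(BJ)/def2-SVP in the gas phase that comes to -49.5 kcal/mol. I end on a reaction energy in electronic energy between the separate, relaxed molecules of the two sides at ωB97M-V/def2-TZVP//B3LYP-D3(BJ)/def2-SVP in the gas phase that comes to -50.1 kcal/mol.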